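What sits on the reacting atoms of this step? The reaction as drawn is `[CH2:7]=[NH+:1][CH2-:5].C[C:6](C)=[CH:2]C(F)(F)F>>C[C:6]1(C)[CH2:7][NH:1][CH2:5][C@@H:2]1C(F)(F)F`. In the azomethine ylide `[CH2:7]=[NH+:1][CH2-:5]`, the two end atoms are plain methylene carbons: C7 and C5 each bear two hydrogens, and each is joined to N1, which stands in the middle and bears one hydrogen. In the alkene `C[C:6](C)=[CH:2]C(F)(F)F`, the two carbons of the double bond are substituted differently. C6 bears two methyl groups and no hydrogen. C2 bears one hydrogen and a trifluoromethyl group, so the three fluorines stand on the carbon next to C2.

As drawn, from left to right, this step is a 1,3-dipolar cycloaddition of an azomethine ylide to an alkene.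

Where do the formal charges stand? The drawing of the ylide puts a positive charge on N1 and a negative charge on C5, with a double bond from N1 to C7. The alkene carries no formal charge, and neither does the product.

Which bonds change as drawn? Two bonds form. C7-C6 joins one methylene carbon to the carbon with the two methyl groups. C5-C2 joins the other methylene carbon to the carbon with the trifluoromethyl group. C7-N1 drops to a single bond, and C6-C2 drops to a single bond. No bond is drawn as broken outright, and no hydrogen moves: N1 keeps its hydrogen, and C2 keeps its own.

What does the product look like? In `C[C:6]1(C)[CH2:7][NH:1][CH2:5][C@@H:2]1C(F)(F)F`, a saturated ring of five atoms runs through C6, C7, N1, C5 and C2. Nitrogen is the one heteroatom in that ring, and it is now a neutral amine nitrogen between two methylene groups. The two methyl groups remain together on C6, which has no hydrogen, and the neighbouring ring atom C2 holds the trifluoromethyl group and is drawn with a defined configuration.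

What shape does the path take at its saddle point? The reacting atoms form a ring of five atoms there, and the arrangement is exo, with the trifluoromethyl group as the reference group on the alkene.

How far have C7-C6 and C5-C2 come at that point?

Energies are electronic, at B3LYP-D3(BJ)/def2-SVP in the gas phase, counted from the complex of the two partners; how far a bond has come means the share made of its change in Wiberg bond order between the path's two ends. 2.1 kcal/mol up to the saddle point, -59.1 kcal/mol from end to end of the path. The saddle point in numbers: C7-C6 2.45 Å (bond order 0.23) and C5-C2 2.64 Å (bond order 0.19).

20%: so far, on the mean, the two forming bonds have come at the saddle point; over 263 steps of the class, computed alike, the median is 26%, and the middle eight tenths run from 20% to 30%: this step lies at the lower edge of that span, within a point of its end. Cut in two at their median reaction energy, -43.1 kcal/mol, these steps stand so: the more downhill half has its saddle points at a median of 26%, the other half at 26%: within a point of each other: in this class the two halves do not part; this step is of the more downhill half. Its class beside two others computed alike, in the order of their median reaction energies; each gives that median and the median of how far the bonds have come at the saddle points: this step's class, 263 steps: -43.1 kcal/mol, 26%; a 1,3-dipolar cycloaddition of an azimine to an alkene, 227 steps: -29.2 kcal/mol, 38%; an ester pyrolysis (syn elimination of an acid from a carboxylic or carbonic ester), 220 steps: +8.8 kcal/mol, 53%. In this step's class the bonds have come within 6 points of the class's median in eight of ten or more of the steps: so much to allow for on a next step of the class. For steps of this kind the more reliable ωB97M-V/def2-TZVP puts the reaction energy about 9 kcal/mol lower than B3LYP-D3(BJ)/def2-SVP does, which would make it about -68 kcal/mol for this step. At ωB97M-V/def2-TZVP the median reaction energy for this step's class would be about -52 kcal/mol in place of -43.1 kcal/mol.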